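A: The forecaster had the structures, the bonds that change, the level, the medium and the question. It had no number from the calculation.

B: What do the structures show?

A: The reactant is `[CH3:9][C@@H:1](C(C)(C)C)[N+:6](C)(C)[O-:2]`. N6 carries two methyl groups, O2 and C1, with a formal plus charge on N6 and a formal minus charge on O2. C1 carries a tert-butyl group and the methyl carbon C9.

B: And what has to change?

A: The step moves H9 from C9 to O2. H9-O2 forms, H9-C9 breaks and C1-N6 breaks, while C9-C1 rises to a double bond. The products are `C=CC(C)(C)C` and `CN(C)O`.

B: What did the forecaster make of the height of the climb?

A: The forecaster reasoned that the oxide oxygen was a strong internal base. It argued that the positive nitrogen had already weakened C1-N6, so that bond should break readily. It expected little help from conjugation in the new double bond. It expected the tert-butyl group on C1 to lower the barrier somewhat as C1 flattened. It guessed a single figure for the barrier from these points.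

B: And the geometry?

A: The forecaster reasoned that the hydrogen transfer would be advanced but incomplete at the saddle point. It expected C1-N6 to be stretched but still partly bonded. It guessed one length each for H9-C9 and C1-N6. The forecaster reasoned that breaking and forming would stand at roughly the same stage, so the transition state should sit near the middle of the path.

B: Then to the calculation. On what footing do the energies stand?

A: Energies are given in electronic energy with zero-point energy at ωB97M-V/def2-TZVP//B3LYP-D3(BJ)/def2-SVP in the gas phase, unless something else is named, and a barrier is counted from the reactant at its lowest located minimum.

B: How high is the climb?

A: With the saddle point and the minima on both sides kept as optimised at B3LYP-D3(BJ)/def2-SVP, the barrier in electronic energy with zero-point energy above the reactant at its lowest located minimum in the gas phase comes to 12.1 kcal/mol at B3LYP-D3(BJ)/def2-SVP, 13.2 kcal/mol at B3LYP-D3(BJ)/def2-TZVP, 23.3 kcal/mol at M06-2X/6-31G(d), 15.5 kcal/mol at PBE0-D3(BJ)/def2-TZVP and 21.3 kcal/mol at ωB97M-V/def2-TZVP. The blind forecast of 27.0 kcal/mol for the barrier in electronic energy with zero-point energy above the reactant at its lowest located minimum at ωB97M-V/def2-TZVP//B3LYP-D3(BJ)/def2-SVP in the gas phase lies 5.7 kcal/mol over the calculated value.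

B: And the balance of the whole step?

A: For the step as drawn there is a reaction energy in electronic energy with zero-point energy between the separate, relaxed molecules of the two sides at ωB97M-V/def2-TZVP//B3LYP-D3(BJ)/def2-SVP in the gas phase that comes to -3.5 kcal/mol.

B: Now C9 and its hydrogen.

A: The computed path takes H9-C9 at 1.09 Å at the reactant end of the path to H9-C9 at 1.28 Å at the transition state. On this distance, the forecast of 1.34 Å for H9-C9 is 0.06 Å longer than the calculated value and counts as a hit.

B: And the carbon-nitrogen bond?

A: The optimised structures show C1-N6 at 1.58 Å at the reactant end of the path and C1-N6 at 2.20 Å at the transition state. The forecast of 1.98 Å for C1-N6 is 0.22 Å shorter than the calculated value.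

B: What of the oxygen end of the transfer?

A: There the transition state has H9-O2 at 1.33 Å, and the product end has H9-O2 at 0.97 Å at the product end of the path. For what comes next, bond orders are Wiberg bond orders in the IAO basis and charges are IAO charges, at B3LYP-D3(BJ)/def2-SVP.

B: How far has each bond come at the saddle point?

A: The transferring hydrogen has an H9-C9 bond order of 0.54 at the transition state and an H9-O2 bond order of 0.36. Around C1 stand a C1-N6 bond order of 0.37 and a C9-C1 bond order of 1.33.

B: And as shares of each bond's change?

A: H9-O2 stands at 42% of its change in bond order, and H9-C9 stands at 43% of its change in bond order. C1-N6 stands at 58% of its change in bond order. Here the step has a synchronicity of 0.90 at the transition state. On average the three forming and breaking bonds stand at 48% of their change in bond order at the transition state. The blind forecast that the transition state would be central holds: the transition state is central.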